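`c1c(c(F)cc2c1o[c:8]([N:5]1[CH2:3][CH2:1][CH2:6][CH2:4][CH2:2]1)[c:7](c2=O)C=O)N1CCCCC1`

How high is the barrier for the saturated ring attached at C8 of this molecule? The drawing answers the first part of that question by locating the ring: `c1c(c(F)cc2c1o[c:8]([N:5]1[CH2:3][CH2:1][CH2:6][CH2:4][CH2:2]1)[c:7](c2=O)C=O)N1CCCCC1`. The step is a piperidine ring moving out of its chair. The moving atoms are C3-C1-C6-C4-C2-N5, which together make up the whole ring, closed by the bond between C3 and N5. N5 is bonded to C8, and C8 is bonded to the ring oxygen and to C7. C7 bears a formyl group and stands next to the ring ketone, while the fused benzene ring carries a fluorine and a further piperidine outside the moving part. From the chair the ring passes to a twist-boat. Behind both geometries and energies stands a neural network potential named OrbMol v2.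

The forecaster started from the plain saturated ring, taking its climb to the half-chair-like transition region and the height of its twist-boat as a baseline for the substituent on N5 to adjust. C8 was read as the electron-poor end of a push-pull alkene, conjugated through C7 to both the formyl group and the ring ketone. The lone pair on N5 was therefore expected to delocalise strongly and leave that nitrogen nearly flat, much like an amide nitrogen. A flattened nitrogen had already given up some puckering, the forecaster reasoned, leaving the ring less to lose on quitting the chair and lowering both the barrier and the twist-boat somewhat. The formyl group on C7 was judged to crowd C2 or C3, and twisting the ring could ease that contact a little, a mild further push toward the twist-boat. The remote piperidine and the fluorine were dismissed as without meaningful influence. The forecast settled on a barrier a little below that of cyclohexane and a twist-boat a moderate step above the chair.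

Counting starts at the starting form, in gas-phase electronic energy. The path from the chair crosses a 10.2 kcal/mol barrier. The path started from a single starting conformer. The second minimum sits 3.5 kcal/mol above the first. The twist-boat then faces a barrier of 6.7 kcal/mol for the way back. The potential imitates ωB97M-V with def2-TZVPD. At the transition state the sum of the three bond angles at N5 comes to 359°; it is about 355° in the chair and about 355° in the twist-boat. The twist about C8-N5 (zero when flat) is about 30° in the transition state. The guess of 9.0 kcal/mol for the barrier proved 1.2 kcal/mol too low. The forecast of 4.0 kcal/mol for end minus start ended up 0.5 kcal/mol too high. This is the first leg of a ring inversion; the way on to the other chair was not computed.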